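`[CH:7]#[N+:5][CH2-:3].CC(=O)[C:6](C)=[CH2:9]`

C7-C9 and C3-C6 are the bonds to be made in `[CH:7]#[N+:5][CH2-:3].CC(=O)[C:6](C)=[CH2:9]>>CC(=O)[C@:6]1(C)[CH2:3][N:5]=[CH:7][CH2:9]1`. The step drawn here, read from left to right, is a 1,3-dipolar cycloaddition of a nitrile ylide to an alkene. The ylide `[CH:7]#[N+:5][CH2-:3]` has a hydrogen-bearing carbon, C7, triply bonded to N5, which bears the formal positive charge; N5 also holds C3, a methylene carbon with the formal negative charge. The alkene `[CH2:9]=[C:6](C)C(C)=O` is a ketone: its double bond runs from C9, a methylene end, to C6, which carries a methyl group and an acetyl group. The product `CC(=O)[C@@:6]1(C)[CH2:9][CH:7]=[N:5][CH2:3]1` is a five-membered ring with one nitrogen atom, a cyclic imine with no formal charges. C7-C9 is the new bond between the ylide's hydrogen-bearing carbon and the methylene end of the alkene. C3-C6 is the new bond between the ylide's methylene carbon and the substituted alkene carbon, which then has four carbon neighbours and is drawn with a defined configuration. No bond is lost outright: C9-C6 drops to a single bond, and the ylide's carbon-nitrogen triple bond stands as a double bond in the ring. Only the level of the energy changes: the geometries are those of B3LYP-D3(BJ)/def2-SVP; the comparison is of electronic energies in the gas phase; by reaction energy is meant the difference between the separate, relaxed molecules of the two sides. This step's reaction energy is -66.9 kcal/mol at B3LYP-D3(BJ)/def2-SVP and -62.4 kcal/mol at B3LYP-D3(BJ)/def2-TZVP: a shift of +4.5 kcal/mol. For this class (262 counted steps), shifts run from +4.1 kcal/mol to +5.8 kcal/mol in eight cases of ten, with a median of +4.9 kcal/mol; this step is among those counted and lies inside that span. For a further step of this class, add 4.9 kcal/mol to the value at B3LYP-D3(BJ)/def2-SVP, and the result estimates its reaction energy at B3LYP-D3(BJ)/def2-TZVP, with a margin of 0.9 kcal/mol, that span's farthest reach from its median; what the margin covers is the shift's spread among the counted steps, not the error of either level. For this step the rule yields -66.9 kcal/mol plus 4.9 kcal/mol, that is -62.0 kcal/mol, where B3LYP-D3(BJ)/def2-TZVP gives -62.4 kcal/mol; the difference, 0.4 kcal/mol, is inside the margin. With the geometries unchanged, a better level, ωB97M-V/def2-TZVP, gives this step a reaction energy of -73.8 kcal/mol.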